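Note to self on what sits where in `CC(C)(C)[C:10]1=[CH:8][C@@H:7]2[O:6][C:4](=O)[C@@:3]1(Cl)[CH:2]=[CH:11]2`. C3 is a bridgehead carrying the chlorine and is joined to the lactone carbonyl carbon C4. C7 is the other bridgehead, bearing a hydrogen and the ring oxygen O6. The tert-butyl group sits on C10, next to C3. The bridge made of C4 and O6 spans a six-membered carbon ring that already has two double bonds as drawn. In this step C3-C4 breaks and C7-O6 breaks, which releases `O=C=O` and leaves `CC(C)(C)c1ccccc1Cl`.

The forecaster reasoned that gaining a benzene ring plus a very stable small molecule should make the energy change strongly negative. It reasoned that a stabilised leaving fragment should keep the climb easy. The forecaster thought that the chlorine would polarise C3-C4, and that the tert-butyl group would find relief as the ring flattens. Both were expected to push the climb down a bit.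

Convention for everything below: energies are given in electronic energy at ωB97M-V/def2-TZVP//B3LYP-D3(BJ)/def2-SVP in the gas phase, unless something else is named, and a barrier is counted from the reactant at its lowest located minimum. For the saddle point the calculation gives a barrier of 18.3 kcal/mol in electronic energy above the reactant at its lowest located minimum at ωB97M-V/def2-TZVP//B3LYP-D3(BJ)/def2-SVP in the gas phase. On the height of the climb, the blind forecast of 23.0 kcal/mol for the barrier in electronic energy above the reactant at its lowest located minimum at ωB97M-V/def2-TZVP//B3LYP-D3(BJ)/def2-SVP in the gas phase was 4.7 kcal/mol too high. The energy change across the step comes out as a -45.1 kcal/mol reaction energy in electronic energy between the separate, relaxed molecules of the two sides at ωB97M-V/def2-TZVP//B3LYP-D3(BJ)/def2-SVP in the gas phase. The blind forecast of -42.0 kcal/mol for the reaction energy in electronic energy between the separate, relaxed molecules of the two sides at ωB97M-V/def2-TZVP//B3LYP-D3(BJ)/def2-SVP in the gas phase was 3.1 kcal/mol too high.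

Now the same saddle point in other kinds of energy. With vibrations counted at their ground level, going from electronic energy to electronic energy with zero-point energy at B3LYP-D3(BJ)/def2-SVP in the gas phase lowers the barrier, counted from the reactant at its lowest located minimum, by 1.6 kcal/mol. One rung on, going from electronic energy to enthalpy at B3LYP-D3(BJ)/def2-SVP in the gas phase lowers the barrier, counted from the reactant at its lowest located minimum, by 1.5 kcal/mol. The free-energy figure I will quote is a barrier of 16.7 kcal/mol in free energy (harmonic, 1 atm) above the reactant at its lowest located minimum at ωB97M-V/def2-TZVP//B3LYP-D3(BJ)/def2-SVP in the gas phase. Treating the low modes differently yields a barrier of 16.6 kcal/mol in free energy (low modes after Grimme, 1 atm) above the reactant at its lowest located minimum at ωB97M-V/def2-TZVP//B3LYP-D3(BJ)/def2-SVP in the gas phase. Reminder: the standard state of a free energy for dissolved species is a fixed reference concentration of one mole per litre, whereas the gas convention refers to a fixed reference pressure. At that concentration the value is a barrier of 16.7 kcal/mol in free energy (harmonic, 1 M) above the reactant at its lowest located minimum at ωB97M-V/def2-TZVP//B3LYP-D3(BJ)/def2-SVP in the gas phase.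

Finally, the starting point of the count. There is a second possible zero, the minimum that the path itself runs back to. The saddle point then has a barrier of 18.4 kcal/mol in electronic energy above the minimum at the reactant end of the path at ωB97M-V/def2-TZVP//B3LYP-D3(BJ)/def2-SVP in the gas phase.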